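What has to be made in `Fc1c(F)c(F)c([N:4]=[N+:8]=[N-:9])c(F)c1F.N#C[C:3](C#N)=[CH2:6]>>N#C[C:3]1(C#N)[N:9]=[N:8][N:4](c2c(F)c(F)c(F)c(F)c2F)[CH2:6]1`? Two new bonds, N4-C6 and N9-C3, and nothing in the drawing breaks outright. The step drawn here, read from left to right, is a 1,3-dipolar cycloaddition of an azide to an alkene.

The labels need a careful reading. N4 is the azide nitrogen that carries the pentafluorophenyl group, and N9 is the terminal nitrogen at the other end of the chain. C6 is the methylene end of the alkene, and C3 is the carbon that bears both cyano groups. So N4 must reach the methylene end and N9 the carbon with the two cyano groups, C6-C3 and N4-N8 each drop to a single bond, and a ring of five atoms closes: C3, N9, N8, N4 and C6.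

Where do the structures come from? The saddle point and the minima on both sides were optimised at B3LYP-D3(BJ)/def2-SVP in gas phase, and every other level here is a single point on those structures. A sceptic has three questions to put. How high is the barrier to this ring closure? How much does that number depend on the level at which the energy is taken? And what becomes of the reaction energy? Unless something else is named, an energy here is an electronic energy at B3LYP-D3(BJ)/def2-SVP in the gas phase and a barrier is counted from the separated molecules.

The first level to test is B3LYP-D3(BJ)/def2-TZVP. What does the change do to this saddle point? In the calculation, set against B3LYP-D3(BJ)/def2-SVP, B3LYP-D3(BJ)/def2-TZVP//B3LYP-D3(BJ)/def2-SVP raises the barrier, counted from the separated molecules, by 4.2 kcal/mol; both barriers are in electronic energy in the gas phase. The second level to test is B3LYP/6-31G(d). For the same saddle point, set against B3LYP-D3(BJ)/def2-SVP, B3LYP/6-31G(d)//B3LYP-D3(BJ)/def2-SVP raises the barrier, counted from the separated molecules, by 5.8 kcal/mol; both barriers are in electronic energy in the gas phase.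

With the shifts stated, what are the heights themselves? The calculation finds a barrier of 11.0 kcal/mol in electronic energy above the separated molecules at B3LYP-D3(BJ)/def2-SVP in the gas phase. The first single point comes to a barrier of 15.2 kcal/mol in electronic energy above the separated molecules at B3LYP-D3(BJ)/def2-TZVP//B3LYP-D3(BJ)/def2-SVP in the gas phase. The second single point comes to a barrier of 16.8 kcal/mol in electronic energy above the separated molecules at B3LYP/6-31G(d)//B3LYP-D3(BJ)/def2-SVP in the gas phase.

What remains is the other end of the path, the ring as drawn against the two separate starting molecules. The optimised structures carry a -14.3 kcal/mol reaction energy in electronic energy between the separate, relaxed molecules of the two sides at B3LYP-D3(BJ)/def2-SVP in the gas phase. The first single point yields a -8.3 kcal/mol reaction energy in electronic energy between the separate, relaxed molecules of the two sides at B3LYP-D3(BJ)/def2-TZVP//B3LYP-D3(BJ)/def2-SVP in the gas phase. The second single point yields a -9.4 kcal/mol reaction energy in electronic energy between the separate, relaxed molecules of the two sides at B3LYP/6-31G(d)//B3LYP-D3(BJ)/def2-SVP in the gas phase. Outside that comparison, ωB97M-V/def2-TZVP, which benchmarks usually find more accurate, gives this step a barrier of 16.0 kcal/mol and a reaction energy of -18.7 kcal/mol on the same geometries.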